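A: Here are the drawn structures: `O1[C@@H](/C=C/CCC)[C@@H]([OH:1])c2c(O)cc(O)cc2C1=O.c1cc(cc[n+:8]1[C:5](=O)C)N(C)C.C(C)(C)C(=O)[O-:2]>>O1[C@@H](/C=C/CCC)[C@@H]([O:1][C:5](C)=O)c2c(O)cc(O)cc2C1=O.C(C(C)C)([OH:2])=O.CN(c1cc[n:8]cc1)C`. On the left, O1 carries H1 in a hydroxyl group of the substrate. C5 is the acetyl carbon bonded to the ring nitrogen N8 of the acetyl dimethylaminopyridinium, and O2 bears the negative charge of the isobutyrate.

B: And on the right?

A: O1 bears the acetyl group, the former H1 sits on O2, and N8 is a neutral ring nitrogen. O1-C5 and H1-O2 form; C5-N8 and O1-H1 break. The step is an acyl transfer from an acyl pyridinium ion to an alcohol, with a carboxylate taking the proton.

B: What did the blind forecast make of this?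

A: The forecaster had the structures, the bonds that change, the method and what was asked, and no number. The forecaster pictured a tight ion pair on the reactant side in the gas phase. It reasoned that no real charge separation would have to be paid for because the charge should stay paired. It thought the carboxylate would lose some electrostatic attraction as it reorganized to serve as a base. The forecaster judged the acetyl carbon very electrophilic and the departing pyridine a good leaving group. It reasoned that the secondary alcohol should be slightly less nucleophilic because of its benzylic position close to the lactone. The forecaster concluded on a single figure for the barrier.

B: And the breaking bonds?

A: The forecaster reasoned that the alcohol oxygen would be a poor nucleophile until substantially deprotonated. It expected O1-H1 to be stretched beyond a normal hydroxyl length at the saddle point. It argued that the greater acidity of the carboxylic acid should favour transfer of the proton along with the attack. The forecaster judged C5-N8 long for an amide-type link in the reactant. It expected that bond to lengthen as C5 rehybridized and the pyridine departed. The forecaster pictured C5-N8 at the saddle as stretched but not fully broken.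

B: Now the calculation. How high does the barrier lie?

A: OrbMol v2 (a neural network potential) supplied energies and geometries. The potential approximates ωB97M-V/def2-TZVPD. Each electronic energy holds a correction from a small network trained on like steps at the potential's target DFT level. Gas-phase electronic energy is meant, measured from the minimum at the start of the path; at the start of the path the molecules lie together as one complex. This step shows a barrier of 16.1 kcal/mol. The blind guess of 14.0 kcal/mol for the barrier turned out 2.1 kcal/mol too low. Just one starting arrangement and conformer of the partners was followed.

B: And the two sides compared?

A: The step comes with a -2.0 kcal/mol reaction energy between the minima at either end, the products lying together as one complex.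

B: What about O1-C5 and H1-O2 in the transition structure?

A: Bond orders are Wiberg's, computed with GFN2-xTB. The new carbon-oxygen bond shows O1-C5 at 1.80 Å at the saddle point, beside O1-C5 at 1.37 Å at the path's product end. The new bond to the proton shows an H1-O2 distance of 1.04 Å at the saddle point, beside H1-O2 measuring 0.98 Å at the end of the path. The optimised saddle point carries an O1-C5 bond order of 0.47 at the saddle point and an H1-O2 bond order of 0.68.

B: Take C5-N8 next.

A: That bond carries a C5-N8 bond order of 0.77. The optimised geometries give C5-N8 of length 1.45 Å at the start of the path and a C5-N8 distance of 1.55 Å in the transition state. The guess of 1.70 Å for C5-N8 turned out 0.15 Å too long.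

B: And the bond from O1 to its proton?

A: Here the saddle point carries an O1-H1 bond order of 0.15. The hydroxyl group has O1-H1 measuring 1.01 Å at the reactant end and an O1-H1 distance of 1.48 Å at the saddle. The forecast of 1.20 Å for O1-H1 came out 0.28 Å too short. Zero-point energy is missing from the electronic energies, while a hydrogen moves in this step. At the end of this path the pyridine has left the carbon; a shallow tetrahedral adduct on the way is not ruled out at the reference level.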